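Take the drawing and nothing more: `c1c2nn(c(n2ccc1C(F)(F)F)=O)Cc1c(Cl)ccc([C@@H]2O[C@@H:4](CO)[C@H:2]([O:5][C:1](=[O:6])C)[C@H](O)[C@H]2O)c1>>[C:1](C)(=[O:5])[OH:6].O1[C@H]([C@H](O)[C@H]([CH:2]=[C:4]1CO)O)c1ccc(Cl)c(Cn2nc3cc(ccn3c2=O)C(F)(F)F)c1`. C1 is the carbonyl carbon of an acetate, with O6 as its carbonyl oxygen and O5 as its ester oxygen. O5 sits on the ring carbon C2. The neighbours of C2 are C4 and a ring carbon that bears a hydroxyl group. C4 carries H4 and a hydroxymethyl group, and it is bonded to the ring oxygen.

Which bonds have to change? O6-H4 forms, while O5-C2 and C4-H4 break. C2-C4 turns into a double bond, C1-O5 becomes a double bond, and C1-O6 drops to a single bond. As drawn, the step is a loss of acetic acid from an acetate.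

What should one expect from these structures alone? The forecaster reasoned that the carbon-oxygen bond at C2 would stretch well beyond the other changes. It reasoned that C2 and the leaving carboxylate would gain some ion-pair character. The proton should sit partway between C4 and O6. The forecaster argued that the oxygen substituents around C2 would disfavour positive charge there. It expected a barrier slightly above that of a simple secondary acetate. The forecaster thought that the ring oxygen would partly offset this by stabilising the developing enol ether. The forecaster assumed that the free energy barrier would stay close to the electronic one because the cyclic transition state should lose little entropy.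

What has to be known next is how long these bonds are, and a length needs a reference. The two bonds that break measure an O5-C2 distance of 1.45 Å at the path's reactant end and a C4-H4 distance of 1.10 Å at the start of the path. The bond that forms comes to an O6-H4 distance of 0.98 Å at the product end of the path. The computation shows O6-H4 at 1.46 Å and O5-C2 at 2.15 Å and C4-H4 at 1.25 Å at the saddle. The guess of 2.15 Å for O5-C2 was right to the printed digit. On the forming bond, the guess of 1.27 Å for O6-H4 was 0.19 Å too short.

Lengths leave open how much bonding is present, so a second measure is needed. Bond orders are of Wiberg's kind, from GFN2-xTB. The saddle point shows a bond order of 0.26 for O6-H4 in the transition state, a bond order of 0.24 for O5-C2 and a bond order of 0.52 for C4-H4. The acetate unit has a bond order of 1.44 for C1-O6 beside a bond order of 1.45 for C1-O5, and the ring has a bond order of 1.30 for C2-C4.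

How high is the climb, and what do the energies rest on? A neural network potential named OrbMol v2 yielded both geometries and energies. The potential was built to copy ωB97M-V with def2-TZVPD. Each electronic energy holds a correction from a small network taught on similar steps at the potential's target DFT level. One convention applies here: numbers mean gas-phase free energy (low modes after Grimme, 1 atm and 298 K), measured from the starting minimum. This step faces a barrier of 43.8 kcal/mol. The blind forecast of 46.0 kcal/mol for the barrier came out 2.2 kcal/mol too high. For the balance between the two sides, the computation gives a -2.3 kcal/mol reaction energy, between the two end minima, the products lying together as one complex. The path began from one initial conformer. A hydrogen bond that is not drawn joins a hydroxyl hydrogen to O5 at all three points. Thermal terms come from the uncorrected potential.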